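Look at the groups on the reacting atoms as drawn: `CC(C)[C:1]1=[CH:5][CH2:2][C:3](=O)[O:6][C@H:7]1C>>CC(C)/[C:1]([CH:5]=[CH2:2])=[CH:7]/C.O=[C:3]=[O:6]`. As drawn, from left to right, this step is a retro-hetero-Diels-Alder loss of carbon dioxide from a 3,6-dihydro-2-pyranone to a diene. The reactant, `CC(C)[C:1]1=[CH:5][CH2:2][C:3](=O)[O:6][C@H:7]1C`, is a six-membered ring of five carbons and one oxygen. C1 carries an isopropyl group and is double-bonded to C5, which has one hydrogen. C5 is bonded to the methylene carbon C2, and C2 is bonded to the carbonyl carbon C3. C3 holds its carbonyl oxygen and is bonded to the ring oxygen O6. O6 is bonded to C7, a stereocentre with one methyl group and one hydrogen, and C7 is bonded to C1, which completes the ring. Two bonds break: C2-C3 and C7-O6. C3 ends up with both of its oxygens in carbon dioxide, `O=[C:3]=[O:6]`, where O6-C3 rises to a double bond. In the other product, `[CH2:2]=[CH:5]/[C:1](=[CH:7]\C)C(C)C`, C2-C5 rises to a double bond, C1-C7 rises to a double bond, and C5-C1 drops to a single bond. Every barrier here is an electronic energy at B3LYP-D3(BJ)/def2-SVP; every structure stays as optimised in the gas phase; a solvent model changes the energy alone; every barrier is taken from the reactant at its lowest located minimum. This step has a barrier of 43.7 kcal/mol in the gas phase and one of 41.2 kcal/mol in a conductor-like polarizable continuum model of acetonitrile: the change of medium shifts the barrier by -2.5 kcal/mol. Among the steps counted for the class, 493 in all, a median shift of -2.4 kcal/mol is found, and a span of -4.2 kcal/mol to -0.8 kcal/mol for eight of ten; this step, itself counted, lies within that span. As for a further step of this class, the estimate of the barrier in the conductor-like model of acetonitrile is the value in the gas phase less 2.4 kcal/mol; the margin that goes with the estimate is 1.8 kcal/mol (so far does the span reach from its median); the margin takes up the spread of the shift: how near a continuum model comes to a real solvent is another matter; with 1.8 kcal/mol of margin on 2.4 kcal/mol, eight cases of ten share the sign of the shift, while its size runs from -4.2 kcal/mol to -0.8 kcal/mol. For the step at hand, 43.7 kcal/mol less 2.4 kcal/mol gives 41.3 kcal/mol; computed in the conductor-like model of acetonitrile, the barrier is 41.2 kcal/mol, a distance of 0.1 kcal/mol, inside the margin; with nothing taken off the gap would be 2.5 kcal/mol.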